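`CO[B:4](OC)[CH2:7][C:2]#[C:5]C.C[CH:9]=[O:3]`

Look at the two molecules as drawn, and start with what sits on the reacting atoms. In the boron compound, B4 carries two methoxy groups and the methylene carbon C7. C7 is joined to C2, C2 is triply bonded to C5, and C5 bears a methyl group. In the aldehyde, the carbonyl carbon C9 bears a methyl group and a hydrogen, and its oxygen is O3. Here is the step: `CO[B:4](OC)[CH2:7][C:2]#[C:5]C.C[CH:9]=[O:3]>>CO[B:4](OC)[O:3][C@H:9](C)[C:5](C)=[C:2]=[CH2:7]`. The step drawn here, read from left to right, is a propargylboration of an aldehyde, in which the far end of the triple bond takes the carbonyl carbon over a ring of six.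

What changes? C5-C9 forms, B4-O3 forms and C7-B4 breaks. C2-C7 rises to a double bond, C5-C2 drops to a double bond, and O3-C9 drops to a single bond.

What would you expect from the structures alone? The forecaster reasoned that the lone pairs on the methoxy oxygens would make the boron a weaker Lewis acid, and that O3 would then gain less from binding to it. It reasoned that the methyl group on C5 should raise the barrier, and that the methyl group on C9 should make the carbonyl carbon a weaker electrophile. The forecaster reasoned that trading a boron-carbon bond for a stronger boron-oxygen bond should outweigh the cost of turning the alkyne into an allene. It expected the step to be strongly downhill.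

So how high is the barrier? One convention comes first: unless something else is named, an energy here is an electronic energy at ωB97M-V/def2-TZVP on geometries from B3LYP-D3(BJ)/def2-SVP in the gas phase, and a barrier is counted from the separated molecules. The calculation places the saddle point at a barrier of 8.9 kcal/mol in electronic energy above the separated molecules at ωB97M-V/def2-TZVP//B3LYP-D3(BJ)/def2-SVP in the gas phase. On the height of the climb, the blind forecast of 17.0 kcal/mol for the barrier in electronic energy above the separated molecules at ωB97M-V/def2-TZVP//B3LYP-D3(BJ)/def2-SVP in the gas phase lies 8.1 kcal/mol over the calculated value.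

Now walk through the kinds of energy. Next in line stands a barrier of 10.6 kcal/mol in electronic energy with zero-point energy above the separated molecules at ωB97M-V/def2-TZVP//B3LYP-D3(BJ)/def2-SVP in the gas phase. Enthalpy brings a barrier of 9.2 kcal/mol in enthalpy above the separated molecules at ωB97M-V/def2-TZVP//B3LYP-D3(BJ)/def2-SVP in the gas phase. Free energy comes with a barrier of 25.8 kcal/mol in free energy (harmonic, 1 atm) above the separated molecules at ωB97M-V/def2-TZVP//B3LYP-D3(BJ)/def2-SVP in the gas phase. The treatment of low modes gives a barrier of 25.0 kcal/mol in free energy (low modes after Grimme, 1 atm) above the separated molecules at ωB97M-V/def2-TZVP//B3LYP-D3(BJ)/def2-SVP in the gas phase.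

What is a standard state? It is the fixed concentration of each dissolved species to which a free energy is referred. The concentration scale gives a barrier of 23.9 kcal/mol in free energy (harmonic, 1 M) above the separated molecules at ωB97M-V/def2-TZVP//B3LYP-D3(BJ)/def2-SVP in the gas phase. With the low modes treated on that scale, you have a barrier of 23.1 kcal/mol in free energy (low modes after Grimme, 1 M) above the separated molecules at ωB97M-V/def2-TZVP//B3LYP-D3(BJ)/def2-SVP in the gas phase.

From where do you count? The two molecules can first form a complex, and that minimum is a second zero. Counted from there, you read a barrier of 15.0 kcal/mol in electronic energy above the complex of the two partners at ωB97M-V/def2-TZVP//B3LYP-D3(BJ)/def2-SVP in the gas phase. Its free-energy counterpart is a barrier of 20.5 kcal/mol in free energy (harmonic, 1 atm) above the complex of the two partners at ωB97M-V/def2-TZVP//B3LYP-D3(BJ)/def2-SVP in the gas phase.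

Where does the step lead? The path has a -33.7 kcal/mol reaction energy in electronic energy between the minima at the two ends of the path at ωB97M-V/def2-TZVP//B3LYP-D3(BJ)/def2-SVP in the gas phase. It also has a -34.8 kcal/mol reaction energy in electronic energy between the minima at the two ends of the path at B3LYP-D3(BJ)/def2-SVP in the gas phase. The separated molecules give a -41.5 kcal/mol reaction energy in electronic energy between the separate, relaxed molecules of the two sides at ωB97M-V/def2-TZVP//B3LYP-D3(BJ)/def2-SVP in the gas phase. The blind forecast of -28.0 kcal/mol for the reaction energy in electronic energy between the separate, relaxed molecules of the two sides at ωB97M-V/def2-TZVP//B3LYP-D3(BJ)/def2-SVP in the gas phase lies 13.5 kcal/mol over the calculated value.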